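How high is the barrier for this step, `O=[C:2]1[CH2:8][C:7](c2c(F)c(F)c(F)c(F)c2F)=[CH:1][CH2:5][O:9]1>>O=[C:2]=[O:9].Fc1c(F)c(F)c([C:7](=[CH2:8])[CH:1]=[CH2:5])c(F)c1F`, and how much does that number change from one level of theory to another?

Start with the bonds. C8-C2 and C5-O9 have to break, and no bond forms between atoms that were apart. The reactant holds a six-membered ring of C2, C8, C7, C1, C5 and O9, and those two breaks cut it into two fragments. C2 departs with both of its oxygens, and the other four ring atoms remain as an open chain with the pentafluorophenyl group on C7. Along that chain, C8-C7 rises to a double bond, C1-C5 rises to a double bond, and C7-C1 drops to a single bond. In the small fragment, O9-C2 rises to a double bond. The step drawn here, read from left to right, is a retro-hetero-Diels-Alder loss of carbon dioxide from a 3,6-dihydro-2-pyranone to a diene.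

The saddle point of this step and the minima on both sides were optimised at B3LYP-D3(BJ)/def2-SVP in gas phase, and each further level in this answer is a single point on those geometries. That leaves several questions open. How high is the saddle point above the reactant at the level of the geometry? What does each single point give for that barrier? What happens to the reaction energy? And how far does each single point stand from the first barrier?

Begin at the level of the geometry. Unless something else is named, an energy here is an electronic energy at B3LYP-D3(BJ)/def2-SVP in the gas phase, and a barrier is counted from the reactant at its lowest located minimum. On that footing, the calculation arrives at a barrier of 40.6 kcal/mol in electronic energy above the reactant at its lowest located minimum at B3LYP-D3(BJ)/def2-SVP in the gas phase. Now the single points, taken one functional at a time and, within a functional, one basis set after the other. The first of them yields a barrier of 47.4 kcal/mol in electronic energy above the reactant at its lowest located minimum at M06-2X/6-311+G(d,p)//B3LYP-D3(BJ)/def2-SVP in the gas phase. The second, with another functional, gives a barrier of 46.1 kcal/mol in electronic energy above the reactant at its lowest located minimum at PBE0-D3(BJ)/def2-SVP//B3LYP-D3(BJ)/def2-SVP in the gas phase. The third keeps that functional, takes another basis set and gives a barrier of 43.6 kcal/mol in electronic energy above the reactant at its lowest located minimum at PBE0-D3(BJ)/def2-TZVP//B3LYP-D3(BJ)/def2-SVP in the gas phase.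

Now the far side of the step, carbon dioxide and the diene `C=CC(=C)c1c(F)c(F)c(F)c(F)c1F`, each as a separate molecule. The level of the geometry has a reaction energy of 3.1 kcal/mol in electronic energy between the separate, relaxed molecules of the two sides at B3LYP-D3(BJ)/def2-SVP in the gas phase. The first single point has a reaction energy of 1.9 kcal/mol in electronic energy between the separate, relaxed molecules of the two sides at M06-2X/6-311+G(d,p)//B3LYP-D3(BJ)/def2-SVP in the gas phase. From the second comes a reaction energy of 10.1 kcal/mol in electronic energy between the separate, relaxed molecules of the two sides at PBE0-D3(BJ)/def2-SVP//B3LYP-D3(BJ)/def2-SVP in the gas phase. The third brings a reaction energy of 4.9 kcal/mol in electronic energy between the separate, relaxed molecules of the two sides at PBE0-D3(BJ)/def2-TZVP//B3LYP-D3(BJ)/def2-SVP in the gas phase.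

Back to the barrier, with the single points in the same order, each set against the level of the geometry. To begin with, in electronic energy in the gas phase, the change from B3LYP-D3(BJ)/def2-SVP to M06-2X/6-311+G(d,p)//B3LYP-D3(BJ)/def2-SVP raises the barrier, counted from the reactant at its lowest located minimum, by 6.8 kcal/mol. For the second single point, in electronic energy in the gas phase, the change from B3LYP-D3(BJ)/def2-SVP to PBE0-D3(BJ)/def2-SVP//B3LYP-D3(BJ)/def2-SVP raises the barrier, counted from the reactant at its lowest located minimum, by 5.5 kcal/mol. For the third, in electronic energy in the gas phase, the change from B3LYP-D3(BJ)/def2-SVP to PBE0-D3(BJ)/def2-TZVP//B3LYP-D3(BJ)/def2-SVP raises the barrier, counted from the reactant at its lowest located minimum, by 3.0 kcal/mol.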